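Trust the drawing first. Begin at the reactant end of the path, with two separate molecules, `C#CCB1OCCO1` and `C=CC=O`, and count what is bonded to what. Drawn with labels, the step runs `C1CO[B:4]([CH2:6][C:3]#[CH:2])O1.C=C[CH:7]=[O:5]>>C=C[C@H:7]([CH:2]=[C:3]=[CH2:6])[O:5][B:4]1OCCO1`. As drawn, from left to right, this step is a propargylboration of an aldehyde, in which the far end of the triple bond takes the carbonyl carbon over a ring of six.

In the first molecule B4 sits in a ring of five atoms, bonded to two ring oxygens and to C6. C6 is a methylene carbon joined to C3, and C3 carries a triple bond to C2, a terminal carbon with one hydrogen. In the second molecule C7 carries a double bond to O5, one hydrogen and a vinyl group. Across the arrow, C2-C7 forms, B4-O5 forms and C6-B4 breaks. C3-C6 rises to a double bond and O5-C7 drops to a single bond. On the right C2, C3 and C6 form a chain with two double bonds, and B4 carries O5 in place of C6. Every word so far comes from the drawing, and the drawing is silent on the path.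

Two conventions apply to all that comes next. Energies are given in electronic energy at B3LYP-D3(BJ)/def2-SVP in the gas phase and a barrier is counted from the complex of the two partners, unless something else is named. By bond order is meant the Wiberg bond order in the IAO basis, by charge the IAO charge.

How far is C2 from C7, and B4 from O5, at the first point worth checking? At 2% of the stretch of the path in which the bonds change, the electronic energy at B3LYP-D3(BJ)/def2-SVP in the gas phase is 3.7 kcal/mol above the complex of the two partners, with C2-C7 at 3.20 Å (bond order 0.01), B4-O5 at 2.13 Å (0.20), C6-B4 at 1.59 Å (0.92).

Where does the transition state lie? The transition state is reached at 62% of the stretch of the path in which the bonds change. How high is that saddle point? The calculation gives a barrier of 12.8 kcal/mol above the complex of the two partners, in electronic energy at B3LYP-D3(BJ)/def2-SVP in the gas phase. A second computed figure is a barrier of 16.3 kcal/mol above the complex of the two partners, in electronic energy at ωB97M-V/def2-TZVP//B3LYP-D3(BJ)/def2-SVP in the gas phase.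

Which new bond has come further there, C2-C7 or B4-O5? At the transition state, C2-C7 is less advanced than B4-O5. And does B4-O5 stand further along than C6-B4 there? At the transition state, B4-O5 is further along than C6-B4. Is the transition state early or late, judged by the bond orders? Early or late is judged here by the bond orders: on average the three forming and breaking bonds have come 44% of their way at the transition state (early under 40%, late over 60%), which makes it central; the place on the way, in per cent of the stretch, is a second measure.

Do C2-C7 and C6-B4 change together, or one after the other? Along the path C2-C7 and C6-B4 change together. And what of B4-O5 against C6-B4 along the path? Along the path C6-B4 lags behind B4-O5. The path runs in one stage.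

How much of C6-B4 is left, and how short is C2-C7, at the last point worth checking? At 76% of the stretch of the path in which the bonds change, the electronic energy at B3LYP-D3(BJ)/def2-SVP in the gas phase is 5.9 kcal/mol above the complex of the two partners, with C2-C7 at 1.84 Å (bond order 0.66), B4-O5 at 1.44 Å (0.92), C6-B4 at 1.95 Å (0.38). The path goes on beyond the point at 76% of that stretch: the energy there is still 37.1 kcal/mol above the minimum at the product end of the path. For the step as a whole there is a reaction energy of -31.2 kcal/mol between the minima at the two ends of the path, in electronic energy at B3LYP-D3(BJ)/def2-SVP in the gas phase.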